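`COC(=O)[C:5](C#N)=[N+:7]=[N-:2].NC(=O)[CH:3]=[CH2:6]`

Let us walk through this one atom by atom, and you keep your eye on a ring. Five atoms carry everything that changes: C5, N7 and N2 from one partner, C6 and C3 from the other. Trace them round in the order C5, N7, N2, C6, C3 and you are back at C5.

Here are the two molecules. The diazo compound is `COC(=O)[C:5](C#N)=[N+:7]=[N-:2]`. Its carbon C5 bears a methyl ester group and a cyano group and is drawn with a double bond to N7, which has a formal positive charge; the terminal nitrogen N2 has the formal negative charge. The alkene is `NC(=O)[CH:3]=[CH2:6]`. Its C3 bears the primary amide group, and C6 is the methylene end.

Now look at the product, `COC(=O)[C@:5]1(C#N)[N:7]=[N:2][CH2:6][C@@H:3]1C(N)=O`. What has to happen to get there? Two new bonds are needed. C5-C3 forms, joining the two substituted carbons. N2-C6 forms, joining the terminal nitrogen to the methylene end. Inside the partners, C5-N7 drops to a single bond and C3-C6 drops to a single bond. The product ring keeps a double bond between the two nitrogens.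

That leaves you with questions the drawing cannot settle. How high is the climb? Where along the way does the transition state lie? And how far has each new bond come at a given point?

Two conventions, then we go. For the bonds, bond orders are Wiberg bond orders in the IAO basis. For the energies, what follows is electronic energy at B3LYP-D3(BJ)/def2-SVP in the gas phase wherever nothing else is named, with each barrier counted from the complex of the two partners.

Start near the reactant end and look at the two gaps that have to close, carbon to carbon and nitrogen to carbon. In the calculation, 4% into the stretch of the path in which the bonds change, the electronic energy at B3LYP-D3(BJ)/def2-SVP in the gas phase stands at 10.8 kcal/mol above the complex of the two partners; C5-C3 is 2.72 Å long (bond order 0.04), N2-C6 is 2.47 Å long (0.07).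

Where do you look next? Keep to the same two gaps and move on to the top of the profile. There, 48% into that stretch the energy stands at 23.3 kcal/mol; C5-C3 is 2.29 Å long (bond order 0.32), N2-C6 is 1.99 Å long (0.47).

Is that really the saddle point? Yes: the transition state lies at 48% of the stretch of the path in which the bonds change. As for its character, judged by how far the bond changes have come, the transition state is central.

Does anything interrupt the journey, a resting place between the partners and the ring? On that score, the path has a single stage.

You also asked how each new bond gets on. For the carbon-carbon link, C5-C3 reaches half of its change at 60% of the stretch of the path in which the bonds change. For the nitrogen-carbon link, N2-C6 reaches half of its change at 50% of that stretch.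

Now the height of the climb. The path's own answer is a 23.3 kcal/mol barrier in electronic energy above the complex of the two partners at B3LYP-D3(BJ)/def2-SVP in the gas phase. On the same geometries, the second method returns a 26.5 kcal/mol barrier in electronic energy above the complex of the two partners at ωB97M-V/def2-TZVP//B3LYP-D3(BJ)/def2-SVP in the gas phase.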